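Read as drawn, the reactant `CO[C@@H:5](C)/[CH:6]=[CH:2]\[CH:3]=[CH2:1]` carries three different groups on the saturated carbon C5: a methyl group, a methoxy group and the hydrogen H5. C5 is joined through C6 to a diene that runs over C2 and C3 to the terminal methylene carbon C1. The path named ZZ-alkenes is drawn from the mirror image, `CO[C@H:5](C)/[CH:6]=[CH:2]\[CH:3]=[CH2:1]`, with the same connectivity throughout, but either enantiomer can take either of the two paths.

The bonds that change are the same on both paths. H5-C5 breaks and H5-C1 forms. C5-C6 rises to a double bond, as does C2-C3. C6-C2 drops to a single bond, and the same holds for C3-C1. The whole change on the EZ-alkenes path reads `CO[C@@H:5](C)/[CH:6]=[CH:2]\[CH:3]=[CH2:1]>>CO/[C:5](C)=[CH:6]/[CH:2]=[CH:3]\[CH3:1]`. The fork lies in the geometry of the new double bond at C5. The EZ-alkenes path ends at `[CH3:1]/[CH:3]=[CH:2]\[CH:6]=[C:5](/C)OC`, where the methyl group stands on the same side of that double bond as C2. The ZZ-alkenes path ends at `C/C=C\C=C(\C)OC`, where the methoxy group takes that side.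

From the structures alone, the forecaster pictured a cyclic arrangement of the five carbons and the migrating hydrogen. In it one of the two remaining groups on C5 would point inward and the other outward. The forecaster reasoned that the inward group ends up on the side of C2 in the product, so that the EZ-alkenes path would carry the methyl group inside and the ZZ-alkenes path the methoxy group. A methyl group was thought to press its hydrogens against the inner hydrogen on C1. The forecaster argued that the methoxy group, bound through an oxygen without hydrogens, could turn its own methyl away. Any electronic help from the oxygen to the departing hydrogen was expected to cancel between the two paths. The forecaster expected that the ZZ-alkenes path would have the lower barrier.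

A convention is needed for the energies: barriers are counted from the reactant at its lowest located minimum; unless something else is named they are given in electronic energy, in the gas phase, at ωB97M-V/def2-TZVP//B3LYP-D3(BJ)/def2-SVP. On the question of the two barriers, the blind forecast that the ZZ-alkenes path would have the lower barrier does not hold: the barrier in electronic energy above the reactant at its lowest located minimum at ωB97M-V/def2-TZVP//B3LYP-D3(BJ)/def2-SVP in the gas phase on the EZ-alkenes path, 37.1 kcal/mol, and that on the ZZ-alkenes path, 37.7 kcal/mol, are about the same.

The geometry at each saddle point comes next, starting with the two bonds to the migrating hydrogen. In the optimised structure of one path, H5-C1 at the EZ-alkenes transition state, 1.45 Å, and H5-C5, 1.42 Å, are about the same. In that of the other, H5-C1 at the ZZ-alkenes transition state, 1.45 Å, is longer than H5-C5, 1.41 Å. For what follows on the progress of bonds, by bond order is meant the Wiberg bond order in the IAO basis, at B3LYP-D3(BJ)/def2-SVP. By that measure, H5-C5 and H5-C1 are about equally far along at the EZ-alkenes transition state, and H5-C5 and H5-C1 are about equally far along at the ZZ-alkenes transition state. As to the place of the saddle point along the way, the transition state is central in both paths. Set side by side, the two paths are about the same in the H5-C1 distance, the H5-C5 distance, the share of its change in bond order that H5-C1 has made and the share of its change in bond order that H5-C5 has made, all at the transition state.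

What separates the two paths appears on the product side, where the calculation finds that the reaction energy in electronic energy between the separate, relaxed molecules of the two sides at ωB97M-V/def2-TZVP//B3LYP-D3(BJ)/def2-SVP in the gas phase on the ZZ-alkenes path, -5.4 kcal/mol, is higher than that on the EZ-alkenes path, -8.2 kcal/mol.

The barriers can also be read at the level of the geometries themselves, where the barrier in electronic energy above the reactant at its lowest located minimum at B3LYP-D3(BJ)/def2-SVP in the gas phase on the EZ-alkenes path, 33.6 kcal/mol, and that on the ZZ-alkenes path, 34.0 kcal/mol, are about the same. Back at the level of the convention, the barrier in electronic energy above the reactant at its lowest located minimum at ωB97M-V/def2-TZVP//B3LYP-D3(BJ)/def2-SVP in the gas phase of the ZZ-alkenes path and that of the EZ-alkenes path lie 0.6 kcal/mol apart, which counts as about the same. The review of this case closes on the computed statement that the EZ-alkenes path and the ZZ-alkenes path lie too close to name a winner.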